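In `FC=[C:6]=[O:9].O=[C:4]=[CH:1]Br>>O=[C:4]1[O:9]/[C:6](=C/F)[C@@H:1]1Br` the bonds to make are C1-C6 and C4-O9. C1-C4 drops to a single bond, and C6-O9 drops to a single bond.

The fluorine stands on the end carbon of the fluorinated ketene, next to C6, and the bromine stands on C1 of the brominated ketene. In the product C4 is a carbonyl carbon bound to O9 and C1. C6 keeps a double bond to the fluorinated carbon, and that double bond lies outside the ring. The ring as drawn has four atoms: C1, C4, O9 and C6.

As drawn, from left to right, this step is a [2+2] cycloaddition of two ketenes to a 4-alkylidene beta-lactone (the diketene type).

The geometries come from B3LYP-D3(BJ)/def2-SVP in gas phase: the saddle point and the minima on both sides were optimised there. Every other level named below is a single point on those geometries. Two questions are open. How high is the barrier at the geometry's own level? And how far does that number differ from level to level?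

The first question needs an energy scale. What follows is electronic energy at B3LYP-D3(BJ)/def2-SVP in the gas phase wherever nothing else is named, with each barrier counted from the separated molecules. To reach the saddle point, the two molecules have to pass a 9.3 kcal/mol barrier in electronic energy above the separated molecules at B3LYP-D3(BJ)/def2-SVP in the gas phase. Between the two sides of the step the calculation has a reaction energy in electronic energy between the separate, relaxed molecules of the two sides at B3LYP-D3(BJ)/def2-SVP in the gas phase that comes to -41.9 kcal/mol.

The remaining levels can be taken in turn. Which barrier comes from B3LYP/6-31G(d)?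

This saddle point carries a 12.2 kcal/mol barrier in electronic energy above the separated molecules at B3LYP/6-31G(d)//B3LYP-D3(BJ)/def2-SVP in the gas phase. The two sides of the step stand at a reaction energy in electronic energy between the separate, relaxed molecules of the two sides at B3LYP/6-31G(d)//B3LYP-D3(BJ)/def2-SVP in the gas phase that comes to -40.2 kcal/mol. Set against B3LYP-D3(BJ)/def2-SVP, B3LYP/6-31G(d)//B3LYP-D3(BJ)/def2-SVP raises the barrier, counted from the separated molecules, by 2.8 kcal/mol, both in electronic energy in the gas phase.

What does B3LYP-D3(BJ)/6-31G(d) make of the same saddle point, with the same basis set as the level just named?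

Here the step carries a 7.3 kcal/mol barrier in electronic energy above the separated molecules at B3LYP-D3(BJ)/6-31G(d)//B3LYP-D3(BJ)/def2-SVP in the gas phase. For the two sides there is a reaction energy in electronic energy between the separate, relaxed molecules of the two sides at B3LYP-D3(BJ)/6-31G(d)//B3LYP-D3(BJ)/def2-SVP in the gas phase that comes to -44.0 kcal/mol. Set against B3LYP-D3(BJ)/def2-SVP, B3LYP-D3(BJ)/6-31G(d)//B3LYP-D3(BJ)/def2-SVP lowers the barrier, counted from the separated molecules, by 2.0 kcal/mol, both in electronic energy in the gas phase.

What does the saddle point cost at PBE0-D3(BJ)/def2-TZVP?

The molecules now face an 8.0 kcal/mol barrier in electronic energy above the separated molecules at PBE0-D3(BJ)/def2-TZVP//B3LYP-D3(BJ)/def2-SVP in the gas phase. Across the step stands a reaction energy in electronic energy between the separate, relaxed molecules of the two sides at PBE0-D3(BJ)/def2-TZVP//B3LYP-D3(BJ)/def2-SVP in the gas phase that comes to -44.9 kcal/mol. Set against B3LYP-D3(BJ)/def2-SVP, PBE0-D3(BJ)/def2-TZVP//B3LYP-D3(BJ)/def2-SVP lowers the barrier, counted from the separated molecules, by 1.3 kcal/mol, both in electronic energy in the gas phase.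

And what does ωB97X-D/def2-SVP, the last level, give for the same two quantities?

The saddle point now stands at a 13.1 kcal/mol barrier in electronic energy above the separated molecules at ωB97X-D/def2-SVP//B3LYP-D3(BJ)/def2-SVP in the gas phase. The two sides come with a reaction energy in electronic energy between the separate, relaxed molecules of the two sides at ωB97X-D/def2-SVP//B3LYP-D3(BJ)/def2-SVP in the gas phase that comes to -46.2 kcal/mol. Set against B3LYP-D3(BJ)/def2-SVP, ωB97X-D/def2-SVP//B3LYP-D3(BJ)/def2-SVP raises the barrier, counted from the separated molecules, by 3.7 kcal/mol, both in electronic energy in the gas phase.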